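`Cl[C:7]1=[CH:6]C[CH:5]=[CH:2]1.O=C[C:9](Br)=[CH2:3]`

Let us draw the ring in which the bonds change: C6, C7, C2 and C5 from the chlorinated five-membered ring, C3 and C9 from the bromo aldehyde. At the saddle point these six reacting atoms make up one ring, with the aldehyde's carbonyl group s-cis to the C9-C3 double bond and the approach exo. The diene is `Cl[C:7]1=[CH:6]C[CH:5]=[CH:2]1`; chlorine stands on C7, and a methylene group links C6 and C5 on the other side. Its partner is `O=C[C:9](Br)=[CH2:3]`, where C9 bears both the bromine and the aldehyde group and C3 is the methylene end.

We read the changes off the drawing. C6-C9 forms and C5-C3 forms. C6-C7 drops to a single bond, C2-C5 drops to a single bond, and C9-C3 drops to a single bond. C7-C2 rises to a double bond. What we get is the bicyclic `O=C[C@@:9]1(Br)[C@H:6]2C[C@H:5]([CH:2]=[C:7]2Cl)[CH2:3]1`, with chlorine still on C7, now at the new double bond, and with C9 as a carbon bearing four different neighbours.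

The saddle point and the minima on both sides were optimised at B3LYP-D3(BJ)/def2-SVP; every other level we look at is a single point on those structures. What is open now? How high is the barrier at the level of the geometries? What does each of the other levels make of this same step? And how large is each difference against the geometries' own level?

Before any energy goes on the board we fix the convention: barriers are counted from the separated molecules; unless something else is named they are given in electronic energy, in the gas phase, at B3LYP-D3(BJ)/def2-SVP.

We start with the geometries' own level, where the calculation finds a barrier of 4.4 kcal/mol in electronic energy above the separated molecules at B3LYP-D3(BJ)/def2-SVP in the gas phase. Next we take the other basis set, which yields a barrier of 4.4 kcal/mol in electronic energy above the separated molecules at B3LYP-D3(BJ)/6-31G(d)//B3LYP-D3(BJ)/def2-SVP in the gas phase. For the third level on our board we write down a barrier of 15.3 kcal/mol in electronic energy above the separated molecules at B3LYP/6-31G(d)//B3LYP-D3(BJ)/def2-SVP in the gas phase. The remaining level on our board has a barrier of 9.1 kcal/mol in electronic energy above the separated molecules at ωB97X-D/def2-SVP//B3LYP-D3(BJ)/def2-SVP in the gas phase.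

Now the differences, in the same order of levels. To begin, set against B3LYP-D3(BJ)/def2-SVP, B3LYP-D3(BJ)/6-31G(d)//B3LYP-D3(BJ)/def2-SVP moves the barrier, counted from the separated molecules, by 0.1 kcal/mol, which counts as about the same, both in electronic energy in the gas phase. Then, set against B3LYP-D3(BJ)/def2-SVP, B3LYP/6-31G(d)//B3LYP-D3(BJ)/def2-SVP raises the barrier, counted from the separated molecules, by 10.9 kcal/mol, both in electronic energy in the gas phase. Finally, set against B3LYP-D3(BJ)/def2-SVP, ωB97X-D/def2-SVP//B3LYP-D3(BJ)/def2-SVP raises the barrier, counted from the separated molecules, by 4.8 kcal/mol, both in electronic energy in the gas phase.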